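How high is the barrier when this three-atom chain closes onto the ring double bond, and does one figure serve wherever that barrier is quoted?

Let us start with the drawing, because it tells us a good deal: `[CH:6]#[N+:7][S-:4].CC(C)[C:5]1=[CH:8]CCC1>>CC(C)[C@@:5]12CCC[C@@H:8]1[S:4][N:7]=[CH:6]2`. On the left stands `[CH:6]#[N+:7][S-:4]`, an open chain of three heavy atoms. C6 carries the only hydrogen of the chain and is joined to N7 by a triple bond as drawn. N7, in the middle, bears a formal positive charge, and S4, at the end, bears a formal negative charge. The other partner, `CC(C)[C:5]1=[CH:8]CCC1`, is a five-membered carbon ring with one double bond, C5-C8. C5 carries the isopropyl group and no hydrogen. C8 carries one hydrogen. Each of these two carbons is also tied to a ring methylene group.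

Now look at the ends. C6 and S4 close the chain at either side, and C5 and C8 are the two carbons of the double bond, so the chain can bridge across it. The new C6-C5 bond forms at the carbon with the isopropyl group. The new S4-C8 bond forms at the carbon with the hydrogen. C5-C8 drops to a single bond. C6-N7, triple on the left, is drawn double on the right. Two bonds form and none breaks. Both formal charges are gone from the product, `CC(C)[C@]12C=NS[C@H]1CCC2`. That product has two five-membered rings sharing one bond, one of them all carbon and the other holding sulfur and nitrogen side by side.

That is the step; now for the pass between its two ends.

Each number in a solvent rests on single points at the gas-phase geometries, in electronic energy at B3LYP-D3(BJ)/def2-SVP, and is set against the gas phase; the barrier is counted from the complex of the two partners; up to 0.5 kcal/mol counts as about the same. For this step the calculation gives a barrier of 10.0 kcal/mol in the gas phase. The conductor-like model raises the barrier by 1.6 kcal/mol in acetonitrile and raises it by 0.8 kcal/mol in toluene. C6 still bears its hydrogen in the product as drawn. SMD raises the barrier by 1.8 kcal/mol in acetonitrile and raises it by 1.1 kcal/mol in toluene. Which of the two continuum models is used, the conductor-like one or SMD, moves the barrier by no more than 0.5 kcal/mol for either solvent. S4 and N7 remain joined to each other in the product as drawn. By charge is meant the IAO charge. The labelled atoms are C6, the chain carbon with the hydrogen; N7, the nitrogen; S4, the sulfur; C5, the ring carbon with the isopropyl group; and C8, the ring carbon with the hydrogen: C6-C5 and S4-C8 are the bonds that form, C5-C8 drops to a single bond, and C6-N7 goes from triple to double as drawn. Signs aside, the labelled atoms bear about as much charge at the transition state as at the reactant end of the path. In every 100 steps computed alike whose labelled atoms bear about as much charge, signs aside, at the transition state, acetonitrile in the conductor-like model lowers the barrier in 46, raises it in 18 and leaves it about the same in 36: this step belongs to the 18 with the higher barrier; in SMD acetonitrile raises this step's barrier.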